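What has to happen to the bonds when `O=[C:2]1[CH2:6][C@@H:3](c2cccc(Cl)c2)[O:1]1>>O=[C:2]=[O:1].Clc1cccc([CH:3]=[CH2:6])c1` runs from left to right?

As drawn, from left to right, this step is a loss of carbon dioxide from a beta-lactone ([2+2] cycloreversion to an alkene).

Two bonds have to break, C6-C2 and C3-O1, and no pair of atoms that stands apart in the reactant has to be joined. Start with the reactant, `O=[C:2]1[CH2:6][C@@H:3](c2cccc(Cl)c2)[O:1]1`. Its four-membered ring runs O1, C2, C6, C3 and back to O1, and the two bonds that break are opposite edges of that ring, with no atom in common. The other two edges are C6-C3 and O1-C2, and these stay between the same atoms in the products.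

Now take each ring atom in turn. O1 is the ring oxygen, joined by single bonds to C2 and C3. C2 is the carbonyl carbon: beyond O1 and C6 it carries a doubly bonded oxygen. That oxygen has no label, and its bond to C2 stands outside the changes. C6 is a methylene group with two hydrogens, lying between C2 and C3. C3 bears one hydrogen and a benzene ring, and it is the one stereocentre of the molecule as drawn. The chlorine stands on that benzene ring, meta to the carbon attached to C3, and its bond stands outside the changes too.

The step makes two molecules from one. One is `O=[C:2]=[O:1]`: O1-C2 rises to a double bond, and C2 now bears two doubly bonded oxygens and nothing else. The other is `[CH2:6]=[CH:3]c1cccc(Cl)c1`: C6-C3 rises to a double bond, C6 now bears its two hydrogens at the end of the chain, and C3 bears its hydrogen and the chlorinated benzene ring, with the stereocentre gone.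

Both barriers count from the reactant at its lowest located minimum, at B3LYP-D3(BJ)/def2-SVP in the gas phase, with geometries and harmonic frequencies of that level; in this class one molecule passes through the saddle point.

Zero-point energy is what a molecule's vibrations keep at absolute zero; a barrier takes in its change from starting point to saddle point.

The barrier goes from 33.1 kcal/mol in electronic energy to 30.6 kcal/mol with zero-point energy: by -2.5 kcal/mol.

In the 170 reactions counted for this class the median correction is -2.4 kcal/mol, four in five from -2.8 kcal/mol to -2.0 kcal/mol.

Taking 2.4 kcal/mol off the electronic barrier of each of these reactions gave the one with zero-point energy to within 0.4 kcal/mol in at least four cases in five: the margin to keep.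

Here: 30.7 kcal/mol with the median correction, 30.6 kcal/mol by the calculation: 0.1 kcal/mol apart, inside the margin.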